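Start with what the forecaster could see, and what it could not. It had the two structures, the bonds that change, the level and the medium, and it had no number from any calculation. Here is the step as drawn, so that you stand where it stood: `Cl/C=C(Cl)/[CH:8]=[CH:6]\[CH:4]=[CH:5]/[CH3:2]>>Cl/C=C(\Cl)[CH2:8]/[CH:6]=[CH:4]\[CH:5]=[CH2:2]`.

Read it from the left. C8 carries the dichlorovinyl group, and the chain runs from there through C6, C4 and C5 to C2, the methyl carbon. What has to happen? H2 leaves C2 and arrives at C8, so the H2-C2 bond breaks and the H2-C8 bond forms. Along the chain, C6-C8 and C5-C4 each drop to a single bond, while C4-C6 and C2-C5 each rise to a double bond. As drawn, from left to right, this step is a [1,5]-sigmatropic hydrogen shift.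

So what would you forecast from the drawing alone? The forecaster reasoned that the dichlorovinyl group extends a conjugated triene in the reactant. It reasoned that this group would be cut off from the remaining diene in the product. It concluded that some conjugation would be lost, and that the step should be mildly uphill. The forecaster expected that loss to push the transition state a bit toward the product. It guessed a forming bond to C8 a little longer than the breaking bond to C2. The forecaster pictured an otherwise nearly symmetric geometry. It judged the two partial bonds comparable in length, which should make the transition state central. For the barrier, the forecaster reasoned that the two end carbons would have to fold together, with the hydrogen sitting roughly midway between them. It expected the uphill character of the step to add a bit to that barrier.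

Now turn to the calculation, and take the height of the climb to begin with. The level is B3LYP-D3(BJ)/def2-TZVP//B3LYP-D3(BJ)/def2-SVP in the gas phase and the energies are given in electronic energy, unless something else is named; a barrier is counted from the minimum at the reactant end of the path. The calculation gives a 35.9 kcal/mol barrier in electronic energy above the minimum at the reactant end of the path at B3LYP-D3(BJ)/def2-TZVP//B3LYP-D3(BJ)/def2-SVP in the gas phase. The blind forecast of 36.5 kcal/mol for the barrier in electronic energy above the minimum at the reactant end of the path at B3LYP-D3(BJ)/def2-TZVP//B3LYP-D3(BJ)/def2-SVP in the gas phase lies 0.6 kcal/mol over the calculated value and counts as a hit.

And the far end of the path? Here you read a 3.0 kcal/mol reaction energy in electronic energy between the minima at the two ends of the path at B3LYP-D3(BJ)/def2-TZVP//B3LYP-D3(BJ)/def2-SVP in the gas phase.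

Next, follow the moving hydrogen, beginning at the methyl carbon. The path opens with an H2-C2 distance of 1.10 Å at the reactant end of the path. The optimised saddle point has an H2-C2 distance of 1.43 Å at the transition state. The forecast of 1.38 Å for H2-C2 is 0.05 Å shorter than the calculated value and counts as a hit.

What about the carbon that receives it? The path closes with an H2-C8 distance of 1.10 Å at the product end of the path. The saddle point has an H2-C8 distance of 1.45 Å at the transition state. The forecast of 1.46 Å for H2-C8 is 0.01 Å longer than the calculated value and counts as a hit.

How far has each bond come? The charges are IAO charges and the bond orders are of Wiberg's kind, in the IAO basis, at B3LYP-D3(BJ)/def2-SVP. The two bonds to hydrogen show a bond order of 0.47 for H2-C2 at the transition state and a bond order of 0.44 for H2-C8. Along the carbon chain you find a bond order of 1.41 for C2-C5 and a bond order of 1.51 for C4-C6. Beside them stand a bond order of 1.41 for C5-C4 and a bond order of 1.30 for C6-C8. As a share of the whole change, H2-C2 stands at 51% of its change in bond order, and H2-C8 stands at 47% of its change in bond order. On average the two forming and breaking bonds stand at 49% of their change in bond order. At the transition state, H2-C2 and H2-C8 are about equally far along. The same structure carries a synchronicity of 0.96 at the transition state.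

Look at the charges on the two end carbons as well. For the methyl carbon you have -0.39 e on C2 at the reactant end of the path and -0.33 e on C2 at the transition state. For the carbon at the other end you have -0.15 e on C8 at the reactant end of the path and -0.21 e on C8 at the transition state.

How does the path run as a whole? The path has a single stage, and along the path H2-C2 and H2-C8 change together.

Where, then, does the transition state stand on that path? The blind forecast that the transition state would be central holds: the transition state is central.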